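In the reactant `C[C:5](C)=[CH:9][N:4](N)[CH:3]=O` the nitrogen N4 carries three groups: an amino group, the formyl carbon C3 with its oxygen, and the alkene carbon C9. C9 bears one hydrogen and is doubly bonded to C5, which carries two methyl groups. In the product `C[C:5](C)([CH:3]=O)/[CH:9]=[N:4]\N` the formyl group sits on C5, which now has four carbon neighbours, and C9 is doubly bonded to N4, whose amino group remains in place. Read off the drawings, C5-C3 forms and N4-C3 breaks. N4-C9 rises to a double bond and C5-C9 drops to a single bond. The formyl group thus moves from one end of a chain of three atoms to the other, and the reacting atoms C3, N4, C9 and C5 form a ring of four atoms at the transition state.

From the structures alone a forecaster reasoned as follows. The forecaster pictured C5 as the nucleophilic end of the alkene, fed by the nitrogen next to it, and it thought of C3 as an electrophilic carbonyl carbon kept close by. It reasoned that the path should therefore open like an internal addition, with the new carbon-carbon bond expected to develop while the link from nitrogen to the formyl carbon was still intact. The cleavage of that link was expected only afterwards, so the forecaster judged that the path would run in two stages around a single saddle. The forecaster assumed a roughly thermoneutral step, so the transition state should lie near the middle of the path. The barrier was expected to reflect the small ring and the penalty of making C5 quaternary.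

Two conventions are needed for following the path: what follows is electronic energy at B3LYP-D3(BJ)/def2-SVP in the gas phase wherever nothing else is named, with each barrier counted from the minimum at the reactant end of the path. For the bonds, by bond order is meant the Wiberg bond order in the IAO basis, by charge the IAO charge.

The place to look on the reactant side is the pair of bonds at the formyl carbon, the one to nitrogen and the one to carbon: at 24% of the stretch of the path in which the bonds change the electronic energy at B3LYP-D3(BJ)/def2-SVP in the gas phase is 36.8 kcal/mol above the minimum at the reactant end of the path, with C5-C3 at 2.59 Å (bond order 0.05), N4-C3 at 1.50 Å (0.93). The next thing to ask is where the summit lies, and the transition state comes at 57% of the stretch of the path in which the bonds change. On its position, the blind forecast that the transition state would be central holds: judged by how far the bond changes have come, the transition state is central. The climb to the summit comes out as a barrier in electronic energy above the minimum at the reactant end of the path at B3LYP-D3(BJ)/def2-SVP in the gas phase that comes to 69.2 kcal/mol. A single-point energy on the same geometries yields a barrier in electronic energy above the minimum at the reactant end of the path at ωB97M-V/def2-TZVP//B3LYP-D3(BJ)/def2-SVP in the gas phase that comes to 73.1 kcal/mol. As to the height, the blind forecast of 38.0 kcal/mol for the barrier in electronic energy above the minimum at the reactant end of the path at B3LYP-D3(BJ)/def2-SVP in the gas phase came out 31.2 kcal/mol too low.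

Which of the two bonds at C3 has come further at the summit? In the computed bond orders N4-C3 is further along than C5-C3 at the transition state. The halfway marks place both bonds on the path: N4-C3 is half changed at 41% of the stretch of the path in which the bonds change, whereas C5-C3 is half changed at 76% of that stretch. The blind forecast that C5-C3 would change before N4-C3 along the path does not hold: along the path C5-C3 lags behind N4-C3. Regarding the shape of the path, the forecast that the path would run in two stages does not hold: the path runs in one stage.

What remains is the product side, where the formyl carbon is to be looked at once more with both its partners: at 98% of the stretch of the path in which the bonds change the electronic energy at B3LYP-D3(BJ)/def2-SVP in the gas phase is 30.9 kcal/mol above the minimum at the reactant end of the path, with C5-C3 at 1.64 Å (bond order 0.87), N4-C3 at 2.54 Å (0.05).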